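`C[C@@H:2]1[O:5][CH:4]=[N:7][CH2:1]1`

Study note on a ring opening, read off the drawing. C2 carries the methyl group, one hydrogen and O5. Its neighbour C1 is a ring methylene bearing H1 and bonded to N7. C4 sits between O5 and N7, with a double bond to N7. The ring has five atoms: C1, C2, O5, C4 and N7.

The reaction as drawn is `C[C@@H:2]1[O:5][CH:4]=[N:7][CH2:1]1>>C[CH2:2]/[CH:1]=[N:7]\[CH:4]=[O:5]`.

So C2-H1 forms, C1-H1 breaks and C2-O5 breaks. C1-N7 rises to a double bond, N7-C4 drops to a single bond and C4-O5 rises to a double bond. C2 ends up in an ethyl group, and C4 keeps its oxygen as a formyl carbon. At the transition state the reacting atoms form a ring of six atoms: H1, C1, N7, C4, O5 and C2.

From these structures alone, one would expect the hydrogen shift to be awkward. H1 would have to bridge the short edge between two directly bonded carbons, and the forecaster thought the ring would offer it no comfortable arrangement. The forecaster expected C2-O5 to stretch first. The methyl group on C2 should stabilise positive character building on that carbon, and the oxygen should take up the electrons. H1 should slide over from C1 only once C2 had become electron-poor and nearly planar. The forecaster pictured a late transition state with the carbon-oxygen bond nearly gone and H1 still mostly on C1. The path should read as two stages through a single saddle. The forecaster judged that neither the new carbonyl nor the opening of the ring would make the step cheap, and it guessed a barrier height from that.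

Now the calculation. For everything that comes, the level is B3LYP-D3(BJ)/def2-SVP in the gas phase and the energies are given in electronic energy, unless something else is named; a barrier is counted from the minimum at the reactant end of the path. By bond order is meant the Wiberg bond order in the IAO basis. Look at C2-O5 and H1: at 1% of the stretch of the path in which the bonds change the electronic energy at B3LYP-D3(BJ)/def2-SVP in the gas phase is 24.2 kcal/mol above the minimum at the reactant end of the path, with C2-H1 at 2.16 Å (bond order 0.00), C1-H1 at 1.10 Å (0.93), C2-O5 at 1.77 Å (0.78).

Where does the transition state lie? The transition state comes at 70% of the stretch of the path in which the bonds change. The climb to that saddle comes out as a 61.1 kcal/mol barrier in electronic energy above the minimum at the reactant end of the path at B3LYP-D3(BJ)/def2-SVP in the gas phase. Beside it stands a 65.0 kcal/mol barrier in electronic energy above the minimum at the reactant end of the path at ωB97M-V/def2-TZVP//B3LYP-D3(BJ)/def2-SVP in the gas phase. The blind forecast of 62.0 kcal/mol for the barrier in electronic energy above the minimum at the reactant end of the path at B3LYP-D3(BJ)/def2-SVP in the gas phase was 0.9 kcal/mol too high, which counts as a hit. Regarding position, the blind forecast that the transition state would be late does not hold: judged by how far the bond changes have come, the transition state is central.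

Do C2-O5 and C1-H1 change together or one after the other? Along the path C2-O5 changes before C1-H1. For the pair C2-O5 and C2-H1, the blind forecast that C2-O5 would change before C2-H1 along the path holds: along the path C2-O5 changes before C2-H1. As for the form of the whole path, the forecast that the path would run in two stages does not hold: the path runs in one stage.

Now H1 between C1 and C2: at 74% of the stretch of the path in which the bonds change the electronic energy at B3LYP-D3(BJ)/def2-SVP in the gas phase is 60.1 kcal/mol above the minimum at the reactant end of the path, with C2-H1 at 1.48 Å (bond order 0.38), C1-H1 at 1.27 Å (0.51), C2-O5 at 2.49 Å (0.14). The point at 74% of that stretch is not the path's end: its energy stands 56.7 kcal/mol above the minimum at the product end of the path. The calculation gives a 3.4 kcal/mol reaction energy in electronic energy between the minima at the two ends of the path at B3LYP-D3(BJ)/def2-SVP in the gas phase.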